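On the left of the board we have `[CH2:1]=[NH+:5][CH2-:9]`. Its two ends, C1 and C9, carry nothing but hydrogens, and the middle atom N5 carries a single hydrogen. The drawing puts a formal plus on N5 and a formal minus on C9. Its partner is `C/[CH:8]=[CH:3]/C1OCCO1`, an alkene with a methyl group on C8. On C3 sits a five-membered acetal ring with two oxygens, and the two groups stand trans across C8-C3.

Now we bring the two molecules together and write the change as `[CH2:1]=[NH+:5][CH2-:9].C/[CH:8]=[CH:3]/C1OCCO1>>C[C@H:8]1[CH2:1][NH:5][CH2:9][C@@H:3]1C1OCCO1`. Two bonds form, C1-C8 and C9-C3. C8-C3 drops to a single bond, and C1-N5 drops to a single bond as well. We read a new five-membered ring off the product, made of N5, C1, C8, C3 and C9.

Where is the fork, then? Both paths make the same two bonds from the same two molecules, and they go by the names endo and exo. The endo path ends at `C[C@H:8]1[CH2:1][NH:5][CH2:9][C@@H:3]1C1OCCO1`, and the exo path ends at `C[C@@H:8]1[CH2:1][NH:5][CH2:9][C@H:3]1C1OCCO1`. The two drawings differ in the stereo marks at C8 and C3, but they are simply mirror images, and each path gives both enantiomers.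

Before any number, what would one expect from these structures alone? The forecaster reasoned that the unsubstituted ylide ends would put little in the way of the endo arrangement. The forecaster thought that the acetal oxygens would come close to the positive nitrogen and its hydrogen in that arrangement, and it thought that this attraction would go unscreened. It reasoned that the acetal ring and the methyl group would lie over the ylide and add attractive contact, which is a mistake, since the two groups are trans and only one can lie over the ylide at a time. On that view, the forecaster judged that the exo arrangement would give up these contacts, and it judged that the relief in return would be minor. The forecaster expected that the endo path would have the lower barrier, and it expected that weak contacts would keep the margin between the paths in check.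

The level is ωB97M-V/def2-TZVP//B3LYP-D3(BJ)/def2-SVP in the gas phase, the energies are given in electronic energy and a barrier is counted from the separated molecules, unless something else is named. As to the order of the two saddle points, the blind forecast that the endo path would have the lower barrier does not hold: the barrier in electronic energy above the separated molecules at ωB97M-V/def2-TZVP//B3LYP-D3(BJ)/def2-SVP in the gas phase on the endo path, -0.1 kcal/mol, is higher than that on the exo path, -2.5 kcal/mol. The blind forecast of 1.5 kcal/mol for the gap by which the endo path would lie below the other, both barriers taken in electronic energy above the separated molecules at ωB97M-V/def2-TZVP//B3LYP-D3(BJ)/def2-SVP in the gas phase, came out 3.9 kcal/mol too large.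

With these barriers on the board, we go back to the bonds themselves and follow each path to its transition state. Two bonds are on their way at each saddle point, and we need a measure of how far each has come. The charges are IAO charges and the bond orders are of Wiberg's kind, in the IAO basis, at B3LYP-D3(BJ)/def2-SVP. We take the endo path and look at its two new bonds: C1-C8 and C9-C3 are about equally far along at the endo transition state. Turning to the other member of the pair, at the exo transition state, C1-C8 and C9-C3 are about equally far along. Where do these saddle points sit along their paths? The transition state is early in both paths.

Now we set the two paths side by side. In the calculation, the exo path is favoured over the endo path, of the paths computed. For the two saddle points, the barrier in electronic energy above the separated molecules at ωB97M-V/def2-TZVP//B3LYP-D3(BJ)/def2-SVP in the gas phase of the endo path lies 2.4 kcal/mol above that of the exo path.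

What sets the two transition states apart? The two paths are about the same in the share of its change in bond order that C1-C8 has made, the share of its change in bond order that C9-C3 has made, the charge on C1, the charge on C9, the charge on C8 and the charge on C3, all at the transition state.

We move on to the two drawn products, and the calculation finds that the reaction energy in electronic energy between the separate, relaxed molecules of the two sides at ωB97M-V/def2-TZVP//B3LYP-D3(BJ)/def2-SVP in the gas phase on the endo path, -74.4 kcal/mol, is higher than that on the exo path, -75.8 kcal/mol. This gap between enantiomers can only come from the conformers computed. Last, we put the question of the two barriers to the method that gave us the geometries: the barrier in electronic energy above the separated molecules at B3LYP-D3(BJ)/def2-SVP in the gas phase on the exo path, -5.6 kcal/mol, is lower than that on the endo path, -2.3 kcal/mol.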